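How high is the barrier when the piperidine ring on the amide of this molecule leaves its chair?

`C1CN(C(CN2CCCC[C@@H](C2=O)N/C(Nc2ccc3oc(cc3c2)C)=C(\C#N)C([N:5]2[CH2:1][CH2:7][CH:6]([CH2:3][CH2:4]2)[CH3:2])=O)=O)CC1`

The moving ring joins N5, C1, C7, C6, C3 and C4, and the motion runs along the chain C4-C3-C6-C7-C1-N5. A methyl group, C2, hangs on C6, and N5 carries the carbonyl that links the ring to a cyano-bearing alkene, with the lactam and the methylbenzofuran further out. What happens here is a piperidine ring moving out of its chair. The chair is the one in which C2 on C6 is equatorial. A chair lies at the start and a twist-boat at the end. Behind the geometries and energies stands OrbMol v2, which is a neural network potential.

The forecaster, given the drawing and the motion and no energies, began from the ring flip of cyclohexane, taking its half-chair-like barrier and its high-lying twist-boat as the reference. Acylated N5 looked almost flat and conjugated with its carbonyl, and the forecaster reasoned that this centre carried fewer eclipsing hydrogens, so the ring paid less torsional strain on its way out and both the barrier and the twist-boat came down a little. The methyl group C2, able to point outward in the twist-boat, was judged to add only a trifle through gauche contact with the hydrogens on C3 and C7 during the passage. C4 and C1, pressed against the carbonyl oxygen and the crowded alkene, might relieve or alter those contacts as they puckered, but the forecaster held that effect to be small. The lactam and the benzofuran were treated as spectators, apart from weak contacts that might shift a little. The forecast therefore settled on a barrier a little under that of cyclohexane and a twist-boat that was a genuine but high-lying form.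

The calculation follows the ring out of that chair. Gas-phase electronic energy is meant, measured from the starting form, if nothing else is said. The path passes a saddle point 7.6 kcal/mol above the start in electronic energy. One initial conformer lies behind the barrier. Thermal corrections give 7.0 kcal/mol as the free energy of activation at 298 K (low modes treated after Grimme). The step ends 3.5 kcal/mol above its start in electronic energy. In free energy at 298 K, the end minus the start is 3.4 kcal/mol. The twist-boat then holds a return barrier of 4.1 kcal/mol in electronic energy. The potential was trained to match ωB97M-V/def2-TZVPD. At the top the ring's puckering amplitude comes to 0.59 Å; it is 0.56 Å in the chair and 0.76 Å in the twist-boat. The angle sum at N5 is about 355° in the chair, 359° at the top and about 360° in the twist-boat. The other chair lies beyond this step and was not computed.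

The forecast can now be read against these energies. On the barrier in electronic energy the forecaster gave 10.2 kcal/mol, which is 2.6 kcal/mol too high. On end minus start in electronic energy the forecaster offered 4.7 kcal/mol, which is 1.2 kcal/mol too high.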